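`Cl/[CH:1]=[CH:5]\[CH:7]=[CH2:2].O=C1CC[CH:9]=[C:3]1Br`

What has to be made, and what has to give way? C2-C9 forms and C1-C3 forms. These two new bonds join the diene `Cl/[CH:1]=[CH:5]\[CH:7]=[CH2:2]` to the bromo enone `O=C1CC[CH:9]=[C:3]1Br`. Within the diene, C2-C7 drops to a single bond, C5-C1 drops to a single bond, and C7-C5 rises to a double bond. In the enone, C9-C3 drops to a single bond. The product is `O=C1CC[C@@H:9]2[CH2:2][CH:7]=[CH:5][C@@H:1](Cl)[C@:3]12Br`. C1 keeps its chlorine, C3 keeps its bromine and stays next to the carbonyl carbon. At the saddle point the reacting atoms form a ring of six atoms, and the approach is endo.

Before any number can be read, a sceptic asks what sort of number it is. The convention is this: unless something else is named, an energy here is an electronic energy at B3LYP-D3(BJ)/def2-SVP in the gas phase, and a barrier is counted from the separated molecules. The saddle point and the minima on both sides were optimised at B3LYP-D3(BJ)/def2-SVP; every other level named below was applied to those structures as they stood.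

How firmly does a barrier belong to the level that produced it? What happens when the basis set alone is exchanged? What happens when another functional is taken? These questions stay open until each change has been looked at in turn.

Take the change of basis set to begin with: set against B3LYP-D3(BJ)/def2-SVP, B3LYP-D3(BJ)/def2-TZVP//B3LYP-D3(BJ)/def2-SVP raises the barrier, counted from the separated molecules, by 5.0 kcal/mol, both in electronic energy in the gas phase. Next comes a level with another functional and another basis set: set against B3LYP-D3(BJ)/def2-SVP, M06-2X/6-31G(d)//B3LYP-D3(BJ)/def2-SVP raises the barrier, counted from the separated molecules, by 5.6 kcal/mol, both in electronic energy in the gas phase. Then a level that shares its basis set with the geometry's own: set against B3LYP-D3(BJ)/def2-SVP, PBE0-D3(BJ)/def2-SVP//B3LYP-D3(BJ)/def2-SVP lowers the barrier, counted from the separated molecules, by 2.0 kcal/mol, both in electronic energy in the gas phase.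

Shifts alone leave a further question: how high is the saddle point at each of these levels? For this one step, keeping the structures of the saddle point and of the minima on both sides as B3LYP-D3(BJ)/def2-SVP gave them, the barrier in electronic energy above the separated molecules in the gas phase is 19.4 kcal/mol at B3LYP-D3(BJ)/def2-SVP, 24.4 kcal/mol at B3LYP-D3(BJ)/def2-TZVP, 24.9 kcal/mol at M06-2X/6-31G(d) and 17.4 kcal/mol at PBE0-D3(BJ)/def2-SVP.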